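Notes to self on the ring closure of `C[C:3](=[N+:6]=[N-:9])/[C:2](C)=[CH:5]\C` to `C[C:3]1=[C:2](C)[CH:5](C)[N:9]=[N:6]1`.

Start with the bonds. C5-N9 forms; it is the only new bond, and nothing is marked as breaking. The other changes are shifts of bond order along the chain. In the drawn structures C5-C2 drops to a single bond, and C3-C2 rises to a double bond. C3-N6 drops to a single bond as well. N9-N6 is drawn double in both structures, so the drawings say nothing about it and I leave it alone here.

Connectivity, read off the labelled reactant: N9 is the terminal nitrogen and carries the formal negative charge, N6 is the inner nitrogen and carries the formal positive charge, and N6 is attached to C3. C3 bears a methyl group and is joined to C2, which also bears a methyl group. C2 is double-bonded to C5, and C5 carries one hydrogen and a methyl group. So the chain runs N9, N6, C3, C2, C5, and joining its two ends gives the five-membered ring of the product, where both formal charges are gone. At the transition state the reacting atoms form a ring of five atoms.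

Questions to carry along the path. How long is C5-N9 where the bond changes start, and what does the energy read there? Where does the transition state lie? How high is the barrier? How far along is the new bond on the product side of the top?

Two conventions, so I do not have to look them up again. For the energies, barriers are counted from the minimum at the reactant end of the path; unless something else is named they are given in electronic energy, in the gas phase, at B3LYP-D3(BJ)/def2-SVP. For the bonding numbers, the bond orders are of Wiberg's kind, in the IAO basis.

On the overall form, the path has a single stage.

Now the walk from the reactant end. The thing to watch is the distance between the two chain ends, C5 and N9. 3% into the stretch of the path in which the bonds change, the electronic energy at B3LYP-D3(BJ)/def2-SVP in the gas phase stands at 20.8 kcal/mol above the minimum at the reactant end of the path; C5-N9 is 2.72 Å long (bond order 0.12).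

Next thing to locate is the top of the profile. In the calculation, the transition state lies at 34% of the stretch of the path in which the bonds change, and judged by how far the bond changes have come, the transition state is early.

How high is it? The path's own level yields a barrier of 28.3 kcal/mol in electronic energy above the minimum at the reactant end of the path at B3LYP-D3(BJ)/def2-SVP in the gas phase. The single-point check on the same geometry comes out as a barrier of 29.0 kcal/mol in electronic energy above the minimum at the reactant end of the path at ωB97M-V/def2-TZVP//B3LYP-D3(BJ)/def2-SVP in the gas phase.

When is the new bond halfway? Computed, C5-N9 reaches half of its change at 48% of the stretch of the path in which the bonds change.

Last, look at the same pair of atoms on the product side, where the ring is closing. 74% into the stretch of the path in which the bonds change, the electronic energy at B3LYP-D3(BJ)/def2-SVP in the gas phase stands at 12.8 kcal/mol above the minimum at the reactant end of the path; C5-N9 is 1.88 Å long (bond order 0.77).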